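`CCC(=O)c1ccc([C:6]#[N+:1][S-:5])cc1.Br[C:8]#[CH:2]>>CCC(=O)c1ccc(-[c:6]2[n:1][s:5][cH:2][c:8]2Br)cc1`

`O=Cc1ccc([C:6]#[N+:1][S-:5])cc1.Br[C:8]#[CH:2]>>O=Cc1ccc(-[c:6]2[n:1][s:5][cH:2][c:8]2Br)cc1`

Each of the two reactions drawn here, read from left to right, is a 1,3-dipolar cycloaddition of a nitrile sulfide to an alkyne.

The one change between the two drawings sits on a carbonyl carbon: the propanoyl member has an ethyl group there, which makes that end a ketone, and the formyl member has a hydrogen, which makes it an aldehyde. Everything else is common to both. Each nitrile sulfide is built on a benzene ring, with the carbonyl group at one end and the reacting unit at the para position. A ring carbon is bonded to C6, C6 is triple-bonded to N1, and N1 is bonded to S5. N1 carries the formal plus charge and S5 the formal minus charge. The partner in both members is bromoacetylene, with bromine on C8 and hydrogen on C2. Two bonds form in each reaction: C6-C8 and S5-C2. No bond breaks as drawn. C6-N1 and C8-C2 are triple bonds in the reactants and ring bonds, no longer triple, in the products. The changed group stands on no reacting atom and on no neighbour of one: four benzene carbons lie on the shortest path from C6 to the carbonyl carbon. The products are isothiazoles, five-membered rings made of C6, N1, S5, C2 and C8. C6 keeps the benzene ring, C8 the bromine and C2 its hydrogen. The carbonyl end is drawn the same on both sides of each arrow.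

Both media use one set of geometries, optimised in the gas phase; either member's barrier starts from the separated molecules; at 1.0 kcal/mol or less a gap counts as too close to call; the numbers compared are electronic energies at B3LYP-D3(BJ)/def2-SVP.

In the gas phase the barrier is 9.2 kcal/mol for the propanoyl member and 7.8 kcal/mol for the formyl member; between the two lies a gap of 1.4 kcal/mol, the formyl member being the lower.

For the propanoyl member the barrier in a conductor-like polarizable continuum model of toluene is 10.3 kcal/mol, for the formyl member it is 8.9 kcal/mol: the two lie 1.4 kcal/mol apart, and the formyl member has the lower barrier.

Set against the gas phase, the conductor-like model of toluene moves the propanoyl member's barrier by +1.1 kcal/mol and the formyl member's by +1.1 kcal/mol: taken as the formyl member's barrier less the propanoyl member's, the gap is -1.4 kcal/mol before the change and after, the same to the tenth.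

Over 312 counted pairs, made of 247 reactions of this class, the sizes of the moves have these medians: 1.2 kcal/mol for a barrier, 0.1 kcal/mol for a gap; for eight of ten gaps the move is 0.3 kcal/mol or less; of the 99 pairs whose gap is called in the gas phase, the order in the conductor-like model of toluene is the same in 91, the reverse in none and too close to call in 8; this pair is one of those counted.

Turning to a further pair of the class, the gap in the gas phase stands for the gap in the conductor-like model of toluene, give or take 0.3 kcal/mol in eight cases of ten; the barriers themselves move at least twice as far: 1.2 kcal/mol in the median against 0.1 kcal/mol; what is counted is what the change of medium does to a pair's gap, not the error of the continuum model.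

The gap of this pair moves by 0.0 kcal/mol, which lies within the 0.3 kcal/mol that covers eight cases of ten; the order of the two holds, with the formyl member the lower in the gas phase as in the conductor-like model of toluene.

How often such an estimate holds was counted on some computed cases of the class; for further cases it may hold less often.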